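`CO[C:7]1=[C:6](C=O)[CH2:8][O:5][C:4](=O)[CH2:2]1>>CO[C:7]([C:6](C=O)=[CH2:8])=[CH2:2].O=[C:4]=[O:5]`

`CCC[C:6]1=[C:7](OC)[CH2:2][C:4](=O)[O:5][CH2:8]1>>CCC[C:6]([C:7](OC)=[CH2:2])=[CH2:8].O=[C:4]=[O:5]`

Taken from left to right as drawn, the one reaction is a retro-hetero-Diels-Alder loss of carbon dioxide from a 3,6-dihydro-2-pyranone to a diene and so is the other.

The formyl member and the propyl member have the same kind of molecule on the left-hand side, a six-membered cyclic ester with one carbon-carbon double bond in the ring, and the same kinds of molecule on the right-hand side, a diene and carbon dioxide. The ring atoms, in sequence, are C2, C4, O5, C8, C6 and C7; C4 carries the carbonyl oxygen, C7 carries a methoxy group, and the ring double bond is C7-C6. In both reactions two bonds break, C2-C4 and C8-O5, and the ring is gone. C4 and O5, with the carbonyl oxygen, make up the carbon dioxide, where O5-C4 rises to a double bond. The four carbons C2, C7, C6 and C8 make up the diene: C2-C7 and C6-C8 each rise to a double bond, and C7-C6 drops to a single bond. The one group that is changed stands on C6: a formyl group in the formyl member, a propyl group in the propyl member. C6 is an atom whose bonds change on both of its ring sides. On the left-hand side the group stands on this ring double-bond carbon, next to C8, which holds O5. On the right-hand side it stands on the same carbon, now an inner carbon of the diene.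

The reaction energies compared are electronic ones, for the gas phase; reaction energies are ranked with their signs, the more negative being the lower, and not ranked at 1.0 kcal/mol or less apart; one definition serves both members: right-hand side less left-hand side, taken between the separate, relaxed molecules of the two sides; at neither level is a structure relaxed again: reactants and products stand as optimised at B3LYP-D3(BJ)/def2-SVP.

The reaction energies at B3LYP-D3(BJ)/def2-SVP are 3.4 kcal/mol (the formyl member) and 0.6 kcal/mol (the propyl member); the propyl member's reaction energy is the lower of the two, by 2.8 kcal/mol.

For the reaction energy at B3LYP-D3(BJ)/def2-TZVP the calculation returns -2.9 kcal/mol for the formyl member and -5.8 kcal/mol for the propyl member; the propyl member's reaction energy is the lower of the two, by 2.9 kcal/mol.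

The difference, the propyl member's reaction energy less the formyl member's, is itself a reaction energy: that of a formal exchange, the propyl member's reaction run forwards and the formyl member's run backwards.

From B3LYP-D3(BJ)/def2-SVP to B3LYP-D3(BJ)/def2-TZVP, -6.3 kcal/mol is the shift of the formyl member's reaction energy and -6.4 kcal/mol that of the propyl member's; the difference was -2.8 kcal/mol and becomes -2.9 kcal/mol: a change of 0.1 kcal/mol.

For this class the count runs over 387 pairs, which draw on 306 reactions: the median shift of a reaction energy is 6.6 kcal/mol in size, the median change of a difference 0.3 kcal/mol; eight in ten differences change by 0.8 kcal/mol or less; 285 pairs can be ranked at B3LYP-D3(BJ)/def2-SVP, and at B3LYP-D3(BJ)/def2-TZVP the ranking is unchanged in 259, reversed in none and lost, as too close, in 26; this pair is part of that count.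

For one more pair from the class, the difference at B3LYP-D3(BJ)/def2-TZVP can be put equal to the one at B3LYP-D3(BJ)/def2-SVP, a rule that is off by 0.8 kcal/mol or less eight times out of ten; the lower member stays the lower in 259 of 285 pairs that can be ranked; the 0.3 kcal/mol of a difference compares with 6.6 kcal/mol for a reaction energy on its own: at least double; the accuracy of either level is not what these counts test.

Carried over unchanged, this pair's difference would be off by 0.1 kcal/mol, within the 0.8 kcal/mol allowed; at B3LYP-D3(BJ)/def2-SVP as at B3LYP-D3(BJ)/def2-TZVP, the lower reaction energy belongs to the propyl member.

How often such an estimate holds was counted on some computed cases of the class; for further cases it may hold less often.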